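On seeing `CNN` and `N/C=C/O`, the forecaster thought of a double hydrogen transfer through a ring of six atoms. The drawn structures give the bookkeeping. In the labelled reaction `N[NH:5][CH3:8].N/[CH:6]=[CH:3]/O>>N[N:5]=[CH2:8].N[CH2:6][CH2:3]O`, H5 is bonded to N5 and H8 to C8 in the first reactant, and the second reactant holds a double bond between C3 and C6. In the products the former H5 is bonded to C6 and the former H8 to C3. N5-H5 breaks and C8-H8 breaks, while H5-C6 forms and H8-C3 forms. C8-N5 rises to a double bond, and C3-C6 drops to a single bond. The products are `C=NN` and `NCCO`.

The forecaster reasoned that the two transfers should differ in difficulty. It thought that the hydrogen on the methyl carbon would be the expensive one to remove, so that C8-H8 should be considerably stretched at the transition state. The forecaster argued that the substituents on the double bond should polarise it and help the barrier, but that a carbon-bound hydrogen would demand a lot of distortion in a cyclic transfer. The forecaster judged the bond balance to be roughly even, with two bonds to hydrogen lost and two expected in return. From this near balance it reasoned that the transition state should be central, and that H8 would sit at nearly equal distances from C8 and C3, with the forming contact expected to be the slightly longer one.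

The energies are electronic energies at B3LYP-D3/TZVP in the gas phase, each side as the set optimised it, each molecule on its own: the energies and the saddle point come from the RGD1 data set, which assigned the saddle point to this reaction with a trained classifier and reports no path followed from it at a DFT level. Ours are the bond orders (Wiberg, IAO basis) and the IAO charges, at B3LYP-D3(BJ)/def2-SVP on the set's geometries.

The geometry of the saddle point comes next. For the hydrogen H8, the calculation gives a C8-H8 distance of 1.27 Å at the transition state and an H8-C3 distance of 1.54 Å. For the hydrogen H5, it gives an N5-H5 distance of 1.43 Å and an H5-C6 distance of 1.28 Å. The bond orders describe the same four contacts: the bond order of H5-C6 at the transition state, 0.55, is larger than that of H8-C3, 0.34, and the bond order of N5-H5 at the transition state, 0.37, is smaller than that of C8-H8, 0.61. On how far the two contacts of H8 have come: C8-H8 has made 36% of its change in bond order at the transition state, and H8-C3 has made 36% of its change in bond order. On the two contacts of H5: N5-H5 has made 60% of its change in bond order, and H5-C6 has made 59% of its change in bond order. Over all four, the four forming and breaking bonds have made 48% of their change in bond order on average. The calculation also gives a synchronicity of 0.84 at the transition state. The two skeletal bonds of the ring appear as C8-N5 with a bond order of 1.29 at the transition state and C3-C6 with a bond order of 1.25.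

The energies come next. The calculation gives a barrier of 43.8 kcal/mol above the separate reactants. For the step as a whole it gives a reaction energy that comes to -8.9 kcal/mol. For the back reaction it gives a reverse barrier of 52.8 kcal/mol above the separate products.

The verdicts go item by item. On the height of the saddle point: the blind forecast of 39.0 kcal/mol for the barrier lies 4.8 kcal/mol under the calculated value. On its position: the blind forecast that the transition state would be central holds: this is a central transition state. On the breaking bond to H8: the blind forecast of 1.38 Å for C8-H8 at the transition state is 0.11 Å longer than the calculated value and counts as a hit. On the forming bond to H8: the forecast of 1.42 Å for H8-C3 is 0.12 Å shorter than the calculated value and counts as a hit.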